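`[H]/N=[C:1]1/N[CH:5]=[CH:4]/[C:8]1=[N:3]\[H]`

The step makes one bond, C1-C5, and breaks one, C1-C8. The reactant `[H]/N=[C:1]1/N[CH:5]=[CH:4]/[C:8]1=[N:3]\[H]` is a five-membered ring: C1 bears an exocyclic imine and is bonded to the ring nitrogen, which is bonded to C5; C5 is double-bonded to C4, C4 is bonded to C8, and C8, which carries the second exocyclic imine through N3, is bonded to C1. When C1-C8 breaks, the chain made of C4, C8 and N3 is released from the ring and stays attached through C5 alone. When C1-C5 forms, C1, the ring nitrogen and C5 close a three-membered ring in the product `[H]/N=[C:1]1/N[CH:5]1[CH:4]=[C:8]=[NH:3]`. In the drawn structures C5-C4 drops to a single bond and C8-C4 rises to a double bond, so that C8 ends up doubly bonded on both sides, to C4 and to N3. At the saddle point four of the five labelled atoms form a ring, and one of the changing bonds lies outside it.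

The saddle point and the minima on both sides were optimised at B3LYP-D3(BJ)/def2-SVP, and each further level is a single point on those structures. How high is the barrier of this ring contraction at the level of the optimisation? What does each of the two other levels give for it, and for the reaction energy? One convention applies to the energies: barriers are counted from the minimum at the reactant end of the path; unless something else is named they are given in electronic energy, in the gas phase, at B3LYP-D3(BJ)/def2-SVP. The climb is obtained as a barrier in electronic energy above the minimum at the reactant end of the path at B3LYP-D3(BJ)/def2-SVP in the gas phase that comes to 95.4 kcal/mol. For the product minimum the calculation finds a reaction energy of 57.9 kcal/mol in electronic energy between the minima at the two ends of the path at B3LYP-D3(BJ)/def2-SVP in the gas phase.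

The next level in turn yields a barrier in electronic energy above the minimum at the reactant end of the path at M06-2X/def2-TZVP//B3LYP-D3(BJ)/def2-SVP in the gas phase that comes to 97.5 kcal/mol. Against the level of the optimisation, in electronic energy in the gas phase, the change from B3LYP-D3(BJ)/def2-SVP to M06-2X/def2-TZVP//B3LYP-D3(BJ)/def2-SVP raises the barrier, counted from the minimum at the reactant end of the path, by 2.1 kcal/mol. The product end comes out with a reaction energy of 51.3 kcal/mol in electronic energy between the minima at the two ends of the path at M06-2X/def2-TZVP//B3LYP-D3(BJ)/def2-SVP in the gas phase.

The third level returns a barrier in electronic energy above the minimum at the reactant end of the path at ωB97M-V/def2-TZVP//B3LYP-D3(BJ)/def2-SVP in the gas phase that comes to 99.4 kcal/mol. Its single points on the two minima lead to a reaction energy of 53.9 kcal/mol in electronic energy between the minima at the two ends of the path at ωB97M-V/def2-TZVP//B3LYP-D3(BJ)/def2-SVP in the gas phase. As for the shift, in electronic energy in the gas phase, the change from B3LYP-D3(BJ)/def2-SVP to ωB97M-V/def2-TZVP//B3LYP-D3(BJ)/def2-SVP raises the barrier, counted from the minimum at the reactant end of the path, by 3.9 kcal/mol.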